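A: The forecaster saw the structures, the bonds that change, the level and the medium. It saw no number of the calculation, neither a length nor an energy.

B: Then start where it started. What do the structures show?

A: The reactant is `[CH2:2]=[CH:13][CH2:3][O:12][c:6]1[cH:5][cH:10][c:4](-c2ccc(Br)cc2)[cH:8][cH:11]1`, an allyl ether on the ring carbon C6, with a bromophenyl group on C4 across the ring. The product is `[CH2:3]=[CH:13][CH2:2][C@@H:5]1[CH:10]=[C:4](c2ccc(Br)cc2)[CH:8]=[CH:11][C:6]1=[O:12]`, a ring ketone that carries the allyl group on C5, the ring carbon next to C6. The bromophenyl group stays on C4 on both sides, and the ring keeps its six carbons.

B: Which bonds have to change to get from one to the other?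

A: C5-C2 forms and O12-C3 breaks. C2 is the terminal carbon of the allyl group, and C3 is the carbon bonded to the oxygen in the reactant. C6-O12 and C3-C13 rise to double bonds, and C13-C2 drops to a single bond. Inside the ring, C5-C6 and C5-C10 drop to single bonds, while C10-C4 and C8-C11 rise to double bonds. C5 ends up with four single bonds, one of them to hydrogen.

B: What did the forecaster make of all that for the height of the climb?

A: The forecaster reasoned that this single step must pay for disrupting the ring. It expected a barrier of the size that an allyl aryl ether should need for that.

B: And the two bonds at the saddle point?

A: The forecaster pictured C5-C2 as fairly advanced, since the ring should give way at C5. It expected the stretched O12-C3 to be slightly the shorter of the two. Both distances should lie roughly midway between bonded and separated, so the forecaster concluded that the transition state should be central.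

B: Now the calculation. How high is the climb?

A: The level is ωB97M-V/def2-TZVP//B3LYP-D3(BJ)/def2-SVP in the gas phase and the energies are given in electronic energy, unless something else is named; a barrier is counted from the reactant at its lowest located minimum. For this step the calculation arrives at a barrier in electronic energy above the reactant at its lowest located minimum at ωB97M-V/def2-TZVP//B3LYP-D3(BJ)/def2-SVP in the gas phase that comes to 40.7 kcal/mol. The blind forecast of 35.0 kcal/mol for the barrier in electronic energy above the reactant at its lowest located minimum at ωB97M-V/def2-TZVP//B3LYP-D3(BJ)/def2-SVP in the gas phase lies 5.7 kcal/mol under the calculated value.

B: And the two ends of the step?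

A: The step comes with a reaction energy in electronic energy between the separate, relaxed molecules of the two sides at ωB97M-V/def2-TZVP//B3LYP-D3(BJ)/def2-SVP in the gas phase that comes to 9.8 kcal/mol.

B: What does the saddle point look like?

A: The optimised structure has a single imaginary frequency of 366i cm-1. Six atoms, C5, C6, O12, C3, C13 and C2, form a chair ring there, and bonds that change also lie outside it.

B: Take the new bond.

A: For the new bond the structures give a C5-C2 distance of 1.57 Å at the product end of the path and a C5-C2 distance of 2.21 Å at the transition state. The forecast of 2.20 Å for C5-C2 is 0.01 Å shorter than the calculated value and counts as a hit.

B: And the bond to oxygen?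

A: Here the path has an O12-C3 distance of 1.42 Å at the reactant end of the path and an O12-C3 distance of 2.15 Å at the transition state. The forecast of 2.12 Å for O12-C3 is 0.03 Å shorter than the calculated value and counts as a hit.

B: Lengths are one measure. What do the other bonds on the list look like at that point?

A: Charges are IAO charges and bond orders are Wiberg bond orders in the IAO basis, at B3LYP-D3(BJ)/def2-SVP. The carbonyl side has C6-O12 with a bond order of 1.46 at the transition state and C5-C6 with a bond order of 1.16. The allyl arm has C3-C13 with a bond order of 1.52 and C13-C2 with a bond order of 1.42. The other ring bonds are C5-C10 with a bond order of 1.28, C10-C4 with a bond order of 1.51 and C8-C11 with a bond order of 1.62.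

B: Where does the charge sit?

A: The oxygen pairs -0.33 e on O12 at the reactant end of the path with -0.45 e on O12 at the transition state. The departing carbon pairs -0.04 e on C3 at the reactant end of the path with -0.15 e on C3 at the transition state. The ring carbon under attack pairs -0.17 e on C5 at the reactant end of the path with -0.15 e on C5 at the transition state. The allyl terminus pairs -0.29 e on C2 at the reactant end of the path with -0.20 e on C2 at the transition state.

B: Then the two main bonds in the same terms. How far have they come?

A: The saddle point shows C5-C2 with a bond order of 0.36 and O12-C3 with a bond order of 0.28. C5-C2 has covered 39% of the way to its product bond order, and O12-C3 has covered 71% of the way to its product bond order. The path runs in one stage, and along the path O12-C3 changes before C5-C2. In the motion across the saddle, C5-C2 makes up 51% of the stretching of the two forming and breaking bonds in the imaginary mode, and O12-C3 makes up 49% of the stretching of the two forming and breaking bonds in the imaginary mode.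

B: And both bonds as a pair?

A: The two forming and breaking bonds have made 55% of their change in bond order on average at the transition state. The blind forecast that the transition state would be central holds: the saddle point is central.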